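`CC(C)C(=O)[C@H]1C[C@H:8]2[CH:7]=[N:1][C@@H:6]1[N:9]=[N:2]2`

The bonds at stake are C8-N2 and N9-C6, in the step `CC(C)C(=O)[C@H]1C[C@H:8]2[CH:7]=[N:1][C@@H:6]1[N:9]=[N:2]2>>CC(C)C(=O)[C@H]1C[CH:8]=[CH:7][N:1]=[CH:6]1.[N:2]#[N:9]`.

As drawn, from left to right, this step is a retro-Diels-Alder loss of dinitrogen from the bicyclic adduct of an azine and an alkene.

What stands on the left? One molecule, a bicycle with C8 and C6 as its bridgeheads, each carrying one hydrogen. Three bridges of two atoms join them: C7 and N1, drawn with a double bond between them; N2 and N9, also drawn with a double bond, N2 on C8 and N9 on C6; and a pair of ring carbons.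

What stands on the right? Two molecules: a six-membered ring of five carbons and one nitrogen, N1, and dinitrogen, made of N2 and N9.

Which bonds are gone, and which are new? C8-N2 breaks. N9-C6 breaks. Every bonded pair of the products is already bonded in the adduct. C8-C7 rises to a double bond. C6-N1 rises to a double bond. N2-N9 rises to a triple bond. N1-C7 drops to a single bond.

What sits at the reacting atoms? C8 carries the methylene of the carbon bridge. C6 carries the other bridge carbon, which bears one hydrogen and a ketone carbonyl with an isopropyl group.

The geometries come from B3LYP-D3(BJ)/def2-SVP and stay the same at both levels; reaction energies are differences between the separate, relaxed molecules of the two sides; all energies are electronic energies in the gas phase. From B3LYP/def2-SVP to B3LYP-D3(BJ)/def2-SVP this step's reaction energy goes from -33.7 kcal/mol to -28.8 kcal/mol: the reaction energy shifts by +4.9 kcal/mol. Over 538 counted steps of this class, the shift has a median of +5.4 kcal/mol, eight of ten from +4.8 kcal/mol to +5.9 kcal/mol; this step is among those counted and lies inside that span. With a further step of this class in hand, add 5.4 kcal/mol to its reaction energy at B3LYP/def2-SVP to estimate the one at B3LYP-D3(BJ)/def2-SVP, allowing 0.6 kcal/mol (how far the span above reaches from its median); that margin is on the change of level alone. On this step: -33.7 kcal/mol plus 5.4 kcal/mol gives -28.3 kcal/mol; at B3LYP-D3(BJ)/def2-SVP the calculation gives -28.8 kcal/mol; the difference, 0.5 kcal/mol, is inside the margin.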